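At the reactant end of the path, before any bond has started to change, the whole system is one open chain, and the step as drawn is `COC(=O)[C:5](=[CH2:1])/[CH:2]=[CH:6]/COC/[CH:4]=[CH:3]/F>>COC(=O)[C:5]1=[CH:2][C@@H:6]2COC[C@H:4]2[C@H:3](F)[CH2:1]1`. As drawn, from left to right, this step is an intramolecular Diels-Alder reaction.

Read along the labels, the chain has a terminal methylene carbon, C1, double-bonded to C5. C5 carries the methyl ester group and is singly bonded to C2. C2 is double-bonded to C6, so the four carbons C1, C5, C2 and C6 make up the diene. From C6 a tether runs through a methylene group, an ether oxygen and a second methylene group to C4. C4 is double-bonded to C3, and these two carbons make up the dienophile. Diene and dienophile are thus parts of one molecule, joined by a tether of three atoms.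

Taking the reacting atoms one at a time, C1 bears two hydrogens. C5 bears the ester group and no hydrogen. C2 bears one hydrogen. C6 bears one hydrogen and one end of the tether, and C4 bears one hydrogen and the other end. C3 bears one hydrogen and a fluorine atom. The ester group therefore stands next to C1, on the neighbouring diene carbon, and the fluorine atom stands on the dienophile carbon that does not carry the tether.

Two bonds form in this step. C1-C3 is a new bond, between the methylene end of the diene and the fluorine-bearing carbon. C6-C4 is the other new bond, between the two carbons that carry the tether. Within the diene, C5-C2 rises to a double bond, while C1-C5 drops to a single bond and C2-C6 drops to a single bond. In the dienophile, C3-C4 drops to a single bond. No atom leaves, and the product holds the same atoms as the reactant.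

The product, `COC(=O)[C:5]1=[CH:2][C@@H:6]2COC[C@H:4]2[C@H:3](F)[CH2:1]1`, is bicyclic. A six-membered carbocycle runs through C1, C3, C4, C6, C2 and C5 and holds one double bond, C5-C2, with the ester group on C5. Fused to it across C6-C4 is a five-membered ring made of C6, C4, the two methylene groups and the oxygen atom of the tether. The fluorine atom stands on C3, a ring carbon bonded to C1 and C4. C6, C4 and C3 are stereocentres in the drawn product.

How far a bond has come means the share that it has made of its change in Wiberg bond order between the path's two ends; energies are electronic, at B3LYP-D3(BJ)/def2-SVP, in the gas phase, counted from the minimum at the reactant end of the path. 23.6 kcal/mol is the barrier, -37.2 kcal/mol the reaction energy. The saddle point in numbers: C1-C3 2.28 Å (bond order 0.33) and C6-C4 2.25 Å (bond order 0.29). The 166 steps of its class, computed alike, have a median of 35% for how far the two forming bonds have come at the saddle point, and eight of ten lie between 33% and 38%; here it is 32% on the mean: this step lies at the lower edge of that span, within a point of its end. These steps split at their median reaction energy, -36.3 kcal/mol: the more downhill half has its saddle points at a median of 34%, the other half at 37%: in this class the bonds have come less far at the saddle points of the more downhill steps; this step is of the more downhill half. Three classes computed alike, in the order of their median reaction energies, each with that median and with the median of how far the bonds have come at its saddle points: this step's own class, 166 steps: -36.3 kcal/mol, 35%; 434 steps of the kind a 1,3-dipolar cycloaddition of an azide to an alkene: -21.0 kcal/mol, 35%; 34 steps of the kind a Nazarov cyclisation: -2.8 kcal/mol, 45%. Within 3 points of the median of this step's class: there lie eight of ten or more of its steps, and so much a next step of the class has to allow for; less far the more downhill that next step is.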